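`CC[n:5]1[n:6][c:8](-c2ncco2)[o:7][c:4]1=O`

The question is how high the barrier of the step below stands, and what figure each kind of energy gives for it. In the five-membered ring of the reactant, N5 carries an ethyl group, C8 carries an oxazole ring, and C4 carries the carbonyl oxygen. N6 bears no substituent and lies between N5 and C8, while O7 links C8 to C4. The reaction as drawn is `CC[n:5]1[n:6][c:8](-c2ncco2)[o:7][c:4]1=O>>CC[N-:5][N+:6]#[C:8]c1ncco1.O=[C:4]=[O:7]`. The bonds C8-O7 and N5-C4 break, so C4 departs with O7 and the carbonyl oxygen. On the product side the ethyl group remains on N5, which bears a negative formal charge; N6 bears a positive one and is triply bonded to C8, which keeps the oxazole ring.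

As drawn, from left to right, this step is a loss of carbon dioxide from a 1,3,4-oxadiazol-2(3H)-one to a nitrile imine.

The forecaster reasoned that stretching both bonds in one motion would be costly. The forecaster thought that the stability of carbon dioxide would lower both the transition state and the products. It expected the oxazole ring to soothe the charge of the dipole only in part. It reasoned that the nitrile imine would be markedly less stable than the closed ring, so the reaction energy should lie uphill.

Unless something else is named, barriers are counted from the reactant at its lowest located minimum and given in electronic energy, in the gas phase, at ωB97M-V/def2-TZVP//B3LYP-D3(BJ)/def2-SVP. The calculation finds a barrier that comes to 62.8 kcal/mol in electronic energy above the reactant at its lowest located minimum at ωB97M-V/def2-TZVP//B3LYP-D3(BJ)/def2-SVP in the gas phase. The blind forecast of 42.0 kcal/mol for the barrier in electronic energy above the reactant at its lowest located minimum at ωB97M-V/def2-TZVP//B3LYP-D3(BJ)/def2-SVP in the gas phase came out 20.8 kcal/mol too low.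

The same saddle point next shows a barrier that comes to 59.7 kcal/mol in electronic energy with zero-point energy above the reactant at its lowest located minimum at ωB97M-V/def2-TZVP//B3LYP-D3(BJ)/def2-SVP in the gas phase. Enthalpy comes after that, with a barrier that comes to 60.3 kcal/mol in enthalpy above the reactant at its lowest located minimum at ωB97M-V/def2-TZVP//B3LYP-D3(BJ)/def2-SVP in the gas phase. Free energy then brings a barrier that comes to 58.3 kcal/mol in free energy (harmonic, 1 atm) above the reactant at its lowest located minimum at ωB97M-V/def2-TZVP//B3LYP-D3(BJ)/def2-SVP in the gas phase. The treatment of the low modes gives a barrier that comes to 58.9 kcal/mol in free energy (low modes after Grimme, 1 atm) above the reactant at its lowest located minimum at ωB97M-V/def2-TZVP//B3LYP-D3(BJ)/def2-SVP in the gas phase.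

A standard state fixes the concentration at which a dissolved species is counted, and a free energy depends on that choice. The first treatment, on this footing, yields a barrier that comes to 58.3 kcal/mol in free energy (harmonic, 1 M) above the reactant at its lowest located minimum at ωB97M-V/def2-TZVP//B3LYP-D3(BJ)/def2-SVP in the gas phase. The second yields a barrier that comes to 58.9 kcal/mol in free energy (low modes after Grimme, 1 M) above the reactant at its lowest located minimum at ωB97M-V/def2-TZVP//B3LYP-D3(BJ)/def2-SVP in the gas phase.

The step leads on to its products. The path shows a reaction energy of 39.3 kcal/mol in electronic energy between the minima at the two ends of the path at B3LYP-D3(BJ)/def2-SVP in the gas phase. The step has a reaction energy of 44.9 kcal/mol in electronic energy between the minima at the two ends of the path at ωB97M-V/def2-TZVP//B3LYP-D3(BJ)/def2-SVP in the gas phase. The calculation reports a reaction energy of 49.1 kcal/mol in electronic energy between the separate, relaxed molecules of the two sides at ωB97M-V/def2-TZVP//B3LYP-D3(BJ)/def2-SVP in the gas phase. The blind forecast of 14.0 kcal/mol for the reaction energy in electronic energy between the separate, relaxed molecules of the two sides at ωB97M-V/def2-TZVP//B3LYP-D3(BJ)/def2-SVP in the gas phase came out 35.1 kcal/mol too low.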